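`CS[C:7]1=[C:4](C)[C@@:2]2(C(F)(F)F)[C:5](=O)[O:9][C@@H:8]1[CH:3]=[CH:6]2>>O=[C:5]=[O:9].CS[c:7]1[cH:8][cH:3][cH:6][c:2](C(F)(F)F)[c:4]1C`

`CS[C:7]1=[C:4](C)[C@:2]2(F)[C:5](=O)[O:9][C@H:8]1[CH:3]=[CH:6]2>>O=[C:5]=[O:9].CS[c:7]1[cH:8][cH:3][cH:6][c:2](F)[c:4]1C`

Read from left to right, both reactions drawn here are of one class: each is a retro-Diels-Alder loss of carbon dioxide from the bicyclic adduct of a 2-pyrone and an alkyne.

Same in both: the bicyclic skeleton. Two bridgehead carbons, C2 and C8, are joined by three bridges of two atoms each. One bridge is C4 and C7, double-bonded, with a methyl group on C4 and a methylthio group on C7. Another is C3 and C6, also double-bonded, each carrying a hydrogen. The third is the lactone bridge: C5 is a carbonyl carbon bonded to C2, and O9 is the ring oxygen bonded to C8, which carries a hydrogen. Leave out the lactone bridge and a six-membered carbon ring remains.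

What changes as drawn, for both members: C2-C5 breaks and C8-O9 breaks, and no bond forms between atoms that were apart. C5 and O9 leave with the carbonyl oxygen as carbon dioxide.

The one difference is the group on C2. The trifluoromethyl member has a trifluoromethyl group there, attached through its carbon, and the fluoro member has a single fluorine atom. So the varied group sits directly on a bridgehead atom at one end of a breaking bond, C2-C5.

The other product is a benzene ring made of the six ring carbons: methylthio on C7, methyl on C4, the varied group on C2, and hydrogens on C8, C3 and C6.

Both kinds of energy rest on the geometries computed at B3LYP-D3(BJ)/def2-SVP, and the harmonic frequencies are computed there too; a barrier means, for both members, the height above the reactant at its lowest located minimum; the level B3LYP-D3(BJ)/def2-SVP and the gas phase apply to every barrier here; at 1.0 kcal/mol or less a gap counts as too close to call; the free energies are for 298.15 K, each molecule taken as an ideal gas at 1 atm.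

In electronic energy, the trifluoromethyl member has a barrier of 16.3 kcal/mol and the fluoro member one of 14.7 kcal/mol; between the two lies a gap of 1.6 kcal/mol, the fluoro member being the lower.

In free energy one finds a barrier of 14.2 kcal/mol for the trifluoromethyl member and of 12.7 kcal/mol for the fluoro member; between the two lies a gap of 1.5 kcal/mol, the fluoro member being the lower.

Going from electronic energy to free energy, the barrier of the trifluoromethyl member moves by -2.1 kcal/mol, that of the fluoro member by -2.0 kcal/mol; the fluoro member's barrier less the trifluoromethyl member's makes a gap of -1.6 kcal/mol before the change and of -1.5 kcal/mol after, a move of 0.1 kcal/mol.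

Taking the counted pairs of the class together, 329 pairs of 247 reactions, the same change of the kind of energy moves a barrier by 1.9 kcal/mol in the median and a pair's gap by 0.2 kcal/mol, sizes without sign; eight of ten gaps move by 0.4 kcal/mol or less; taken over the 129 pairs whose gap is called in electronic energy: the same order in free energy in 103, the other order in none, too close to call in 26; this pair is one of those counted.

Where a further pair of the class comes in, take the gap in electronic energy as the estimate of the gap in free energy, usually to within 0.4 kcal/mol; a barrier by itself moves by 1.9 kcal/mol in the median, at least twice as far as a gap (0.2 kcal/mol); how true the harmonic treatment is lies outside these numbers.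

The gap of this pair moves by 0.1 kcal/mol, which lies within the 0.4 kcal/mol that covers eight cases of ten; the fluoro member has the lower barrier in electronic energy and in free energy alike: the order holds.

How often such an estimate holds was counted on some computed cases of the class; for further cases it may hold less often.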